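On seeing `C/[CH:6]=[N+:2](/[O-:7])[CH:1](C)C>>C/[CH:6]=[N:2]/[O:7][CH:1](C)C`, the forecaster thought of one move: the isopropyl group passing from N2 to the neighbouring O7. What does the drawing itself settle? In the reactant C1 carries two methyl groups and is bonded to N2. N2 bears a formal positive charge, and O7 bears a formal negative one. In the product C1 is bonded to O7, and neither formal charge remains. So C1-N2 breaks and C1-O7 forms, while the chain from C6 through N2 to O7 stays connected.

What would such a move look like at its highest point? The forecaster pictured a three-centred transition state with C1 partly bonded to N2 and O7 at once. It reasoned that a concerted shift of this type has no low-lying orbital pathway. The forecaster argued that a carbon with two methyl groups could take on positive charge in the bridge, and that this should ease the climb somewhat. The forecaster judged that the climb should stay hard all the same.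

The geometry was reasoned from the same picture. A bridged carbon with partial cationic character should stand away from both partners, the forecaster reasoned. C1-O7 and C1-N2 should be of similar length. The forecaster thought the smaller oxygen should leave C1-O7 slightly shorter. The forecaster concluded that the symmetry of a bridge with nearly equal partial bonds should place the transition state midway, in a central position.

Each of those claims has to be tested on its own, and the path comes before any of them. Is there one saddle point between the two ends, or something more intricate? The path has a single stage, and its saddle point has a single imaginary frequency of 793i cm-1.

Now the distances, one bond at a time, since a bridge can only be judged from both of its arms. For the breaking bond the calculation has a C1-N2 distance of 1.51 Å at the reactant end of the path and a C1-N2 distance of 1.97 Å at the transition state. The forecast of 2.12 Å for C1-N2 came out 0.15 Å too long, which counts as a hit. The forming bond has to be read from the other end of the path, where the optimised structures give a C1-O7 distance of 1.44 Å at the product end of the path and a C1-O7 distance of 2.06 Å at the transition state. On C1-O7, the forecast of 2.02 Å for C1-O7 came out 0.04 Å too short, which counts as a hit. The guess that C1-O7 would be slightly shorter than C1-N2 does not hold, though: at the transition state it is the longer of the two.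

How much energy does all this take? Any energy needs its convention stated: the level is M06-2X/def2-TZVP//B3LYP-D3(BJ)/def2-SVP in the gas phase and the energies are given in electronic energy, unless something else is named; a barrier is counted from the minimum at the reactant end of the path. How far apart do the two ends of the path lie? Next comes a -12.7 kcal/mol reaction energy in electronic energy between the minima at the two ends of the path at M06-2X/def2-TZVP//B3LYP-D3(BJ)/def2-SVP in the gas phase. The height of the saddle point is the harder question, and one method alone is thin evidence for it. Keeping the structures of the saddle point and of the minima on both sides as B3LYP-D3(BJ)/def2-SVP gave them, the barrier in electronic energy above the minimum at the reactant end of the path in the gas phase is 62.0 kcal/mol at B3LYP-D3(BJ)/def2-SVP, 61.0 kcal/mol at ωB97M-V/def2-TZVP and 64.5 kcal/mol at M06-2X/def2-TZVP. The blind forecast of 42.0 kcal/mol for the barrier in electronic energy above the minimum at the reactant end of the path at M06-2X/def2-TZVP//B3LYP-D3(BJ)/def2-SVP in the gas phase came out 22.5 kcal/mol too low.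

What remains is the character of the saddle point, and lengths alone cannot give it. Bond orders and charges have to be defined before they are used: the charges are IAO charges and the bond orders are of Wiberg's kind, in the IAO basis, at B3LYP-D3(BJ)/def2-SVP. Where does the charge stand at the two points of the path? The calculation places N2 with a charge of 0.27 e at the reactant end of the path and N2 with a charge of -0.01 e at the transition state. Next to this come C1 with a charge of -0.01 e at the reactant end of the path and C1 with a charge of 0.16 e at the transition state. The third atom has O7 with a charge of -0.51 e at the reactant end of the path and O7 with a charge of -0.51 e at the transition state.

And the bonds themselves? The transition state has a bond order of 0.37 for C1-N2 and a bond order of 0.31 for C1-O7. The drawing gives C6-N2 as a double bond on both sides, and a bond order has to speak for it. The computed structure has a bond order of 1.73 for C6-N2. Which motion carries the atoms across the saddle point? C1-N2 makes up 53% of the stretching of the two forming and breaking bonds in the imaginary mode, and C1-O7 makes up 47% of the stretching of the two forming and breaking bonds in the imaginary mode. How far has each bond come? C1-N2 has covered 60% of the way to its product bond order at the transition state, and C1-O7 has covered 29% of the way to its product bond order. On average the two forming and breaking bonds stand at 44% of their change in bond order. On the look of the transition state, the blind forecast that the transition state would be central holds: the transition state is central.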